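Let us start with what stands on the board. The reactant `N[c:1]1[cH:6][c:7](N)[nH][cH:8]1` is a five-membered ring holding one nitrogen, which bears a hydrogen. C7 and C8 are the two carbons on either side of that nitrogen. C7 carries an amino group, C8 carries a hydrogen. C1 sits next to C8 and carries the second amino group, and C6, with a hydrogen, links C1 to C7.

The product is `N[C:1]1=[CH:6][C@:7]2(N)N[C@H:8]12`. One new bond is drawn, C7-C8, which forms across the ring. With the nitrogen it closes a ring of three atoms, and with C1 and C6 it closes a ring of four atoms, so we end with two small rings sharing one edge. The reacting atoms C7 and C8 at the transition state make up that ring of three with the bridging nitrogen.

What would we expect with no computer at hand? The forecaster reasoned that the ring's pi stabilization would be given up entirely and that two small fused rings would have to be paid for as well. It reasoned that the amino groups on C7 and C1 would help somewhat, and it thought that this help would be small against those costs. The forecaster judged that the product should therefore stand high above the reactant, so that the barrier should be high too. The forecaster inferred that the transition state should be late. The forecaster thought that the bond formation and the rehybridization would go as one event, so that the path would run in one stage.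

Now we walk the path, and we need our conventions: barriers are counted from the minimum at the reactant end of the path; unless something else is named they are given in electronic energy, in the gas phase, at B3LYP-D3(BJ)/def2-SVP; bond orders are Wiberg bond orders in the IAO basis.

We keep our eyes on the two carbons beside the nitrogen and ask how close they stand on the way up: at 24% of the stretch of the path in which the bonds change the electronic energy at B3LYP-D3(BJ)/def2-SVP in the gas phase is 81.9 kcal/mol above the minimum at the reactant end of the path, with C7-C8 at 1.99 Å (bond order 0.33).

Where does the top lie? The calculation says that the transition state lies at 47% of the stretch of the path in which the bonds change. On the position: the blind forecast that the transition state would be late does not hold: judged by how far the bond changes have come, the transition state is central.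

How high is the top? The calculation gives a barrier of 83.8 kcal/mol in electronic energy above the minimum at the reactant end of the path at B3LYP-D3(BJ)/def2-SVP in the gas phase. On the same geometries it gives a barrier of 81.0 kcal/mol in electronic energy above the minimum at the reactant end of the path at ωB97M-V/def2-TZVP//B3LYP-D3(BJ)/def2-SVP in the gas phase. On the height: the blind forecast of 75.0 kcal/mol for the barrier in electronic energy above the minimum at the reactant end of the path at B3LYP-D3(BJ)/def2-SVP in the gas phase came out 8.8 kcal/mol too low.

Beyond the top we look at the same pair of carbons again, on the product side: at 72% of the stretch of the path in which the bonds change the electronic energy at B3LYP-D3(BJ)/def2-SVP in the gas phase is 80.7 kcal/mol above the minimum at the reactant end of the path, with C7-C8 at 1.68 Å (bond order 0.72).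

What remains is the shape of the whole path: the blind forecast that the path would run in one stage holds: the path has a single stage.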